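`C/[CH:5]=[CH:1]/[CH:7]=[CH2:4].FC(F)C[CH:8]=[O:3]`

Six atoms make up the ring in which the bonds change at the saddle point of this step: C4, C7, C1, C5, O3 and C8. Drawn in full, the step is `C/[CH:5]=[CH:1]/[CH:7]=[CH2:4].FC(F)C[CH:8]=[O:3]>>C[C@@H:5]1[CH:1]=[CH:7][CH2:4][C@@H:8](CC(F)F)[O:3]1`. As drawn, from left to right, this step is a hetero-Diels-Alder reaction of a diene with a heterodienophile. The transition state is exo.

The diene `[CH2:4]=[CH:7]/[CH:1]=[CH:5]/C` ends in a methylene carbon, C4, at one terminus and in C5, which bears a methyl group, at the other. The heterodienophile `[O:3]=[CH:8]CC(F)F` offers the carbonyl carbon C8 and the oxygen O3. Reading the two sides of the arrow, C4-C8 forms and C5-O3 forms. C7-C1 rises to a double bond. C4-C7 drops to a single bond, C1-C5 drops to a single bond, and C8-O3 drops to a single bond.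

The saddle point and the minima on both sides were optimised at B3LYP-D3(BJ)/def2-SVP in the gas phase, and every other level named below is a single point on those geometries. What barrier does each level assign to this one saddle point, and how far does each stand from the figure of the geometry's own level? Here the level is B3LYP-D3(BJ)/def2-SVP in the gas phase, energies are told in electronic energy and a barrier is measured from the separated molecules, save where something else is named.

The starting figure is a barrier that comes to 14.7 kcal/mol in electronic energy above the separated molecules at B3LYP-D3(BJ)/def2-SVP in the gas phase. The single points then give a barrier that comes to 16.9 kcal/mol in electronic energy above the separated molecules at M06-2X/6-31G(d)//B3LYP-D3(BJ)/def2-SVP in the gas phase. Next comes a barrier that comes to 21.6 kcal/mol in electronic energy above the separated molecules at M06-2X/def2-TZVP//B3LYP-D3(BJ)/def2-SVP in the gas phase. A further single point brings a barrier that comes to 21.3 kcal/mol in electronic energy above the separated molecules at ωB97M-V/def2-TZVP//B3LYP-D3(BJ)/def2-SVP in the gas phase. The remaining one yields a barrier that comes to 20.9 kcal/mol in electronic energy above the separated molecules at ωB97X-D/6-311+G(d,p)//B3LYP-D3(BJ)/def2-SVP in the gas phase.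

What of the two ends of the step, the reactants and the product? The geometry's own level gives a reaction energy that comes to -29.6 kcal/mol in electronic energy between the separate, relaxed molecules of the two sides at B3LYP-D3(BJ)/def2-SVP in the gas phase. The single points, in the same sequence, begin with a reaction energy that comes to -36.3 kcal/mol in electronic energy between the separate, relaxed molecules of the two sides at M06-2X/6-31G(d)//B3LYP-D3(BJ)/def2-SVP in the gas phase. Then comes a reaction energy that comes to -30.8 kcal/mol in electronic energy between the separate, relaxed molecules of the two sides at M06-2X/def2-TZVP//B3LYP-D3(BJ)/def2-SVP in the gas phase. The third single point gives a reaction energy that comes to -30.7 kcal/mol in electronic energy between the separate, relaxed molecules of the two sides at ωB97M-V/def2-TZVP//B3LYP-D3(BJ)/def2-SVP in the gas phase. The fourth gives a reaction energy that comes to -30.4 kcal/mol in electronic energy between the separate, relaxed molecules of the two sides at ωB97X-D/6-311+G(d,p)//B3LYP-D3(BJ)/def2-SVP in the gas phase.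

How large, then, is each shift of the barrier? For the opening single point, in electronic energy in the gas phase, the change from B3LYP-D3(BJ)/def2-SVP to M06-2X/6-31G(d)//B3LYP-D3(BJ)/def2-SVP raises the barrier, counted from the separated molecules, by 2.2 kcal/mol. For the second, in electronic energy in the gas phase, the change from B3LYP-D3(BJ)/def2-SVP to M06-2X/def2-TZVP//B3LYP-D3(BJ)/def2-SVP raises the barrier, counted from the separated molecules, by 6.9 kcal/mol. For the third, in electronic energy in the gas phase, the change from B3LYP-D3(BJ)/def2-SVP to ωB97M-V/def2-TZVP//B3LYP-D3(BJ)/def2-SVP raises the barrier, counted from the separated molecules, by 6.6 kcal/mol. For the fourth, in electronic energy in the gas phase, the change from B3LYP-D3(BJ)/def2-SVP to ωB97X-D/6-311+G(d,p)//B3LYP-D3(BJ)/def2-SVP raises the barrier, counted from the separated molecules, by 6.2 kcal/mol.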